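In `C[CH2:4][OH:6].c1ccc([C:5](C2CC2)=[O:3])cc1>>C[CH:4]=[O:6].c1ccc([C@H:5](C2CC2)[OH:3])cc1`, two bonds have to form, H4-C5 and H6-O3, and two have to break, H4-C4 and O6-H6. H4 passes from C4 of the alcohol to C5, which carries a phenyl ring and a three-membered ring, and H6 passes from O6 to O3. In the same step C4-O6 rises to a double bond and C5-O3 drops to a single bond. As drawn, from left to right, this step is an uncatalysed transfer of two hydrogens from an alcohol to a carbonyl group.

The saddle point that links these structures and the minima on both sides were optimised at B3LYP-D3(BJ)/def2-SVP in gas phase; every other level here is a single point on those geometries. How high is the barrier at each level, and what reaction energy comes with it? How far does each barrier stand from the one at the level of the optimisation? Unless something else is named, an energy here is an electronic energy at B3LYP-D3(BJ)/def2-SVP in the gas phase and a barrier is counted from the separated molecules.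

The level of the optimisation supplies the reference, a 22.0 kcal/mol barrier above the separated molecules, in electronic energy at B3LYP-D3(BJ)/def2-SVP in the gas phase. The single point that opens the series brings a 29.1 kcal/mol barrier above the separated molecules, in electronic energy at B3LYP/def2-SVP//B3LYP-D3(BJ)/def2-SVP in the gas phase. A second single point yields a 27.3 kcal/mol barrier above the separated molecules, in electronic energy at B3LYP-D3(BJ)/def2-TZVP//B3LYP-D3(BJ)/def2-SVP in the gas phase. Of the remaining levels, one gives a 28.5 kcal/mol barrier above the separated molecules, in electronic energy at M06-2X/6-31G(d)//B3LYP-D3(BJ)/def2-SVP in the gas phase. Another gives a 25.1 kcal/mol barrier above the separated molecules, in electronic energy at ωB97X-D/def2-SVP//B3LYP-D3(BJ)/def2-SVP in the gas phase. The series closes with a 30.3 kcal/mol barrier above the separated molecules, in electronic energy at ωB97M-V/def2-TZVP//B3LYP-D3(BJ)/def2-SVP in the gas phase.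

Now the reaction energies, taken in the same order of levels. The reference is a reaction energy that comes to 8.0 kcal/mol between the separate, relaxed molecules of the two sides, in electronic energy at B3LYP-D3(BJ)/def2-SVP in the gas phase. The series continues with a reaction energy that comes to 9.0 kcal/mol between the separate, relaxed molecules of the two sides, in electronic energy at B3LYP/def2-SVP//B3LYP-D3(BJ)/def2-SVP in the gas phase. Next stands a reaction energy that comes to 8.3 kcal/mol between the separate, relaxed molecules of the two sides, in electronic energy at B3LYP-D3(BJ)/def2-TZVP//B3LYP-D3(BJ)/def2-SVP in the gas phase. The calculation then has a reaction energy that comes to 8.0 kcal/mol between the separate, relaxed molecules of the two sides, in electronic energy at M06-2X/6-31G(d)//B3LYP-D3(BJ)/def2-SVP in the gas phase. After that comes a reaction energy that comes to 6.8 kcal/mol between the separate, relaxed molecules of the two sides, in electronic energy at ωB97X-D/def2-SVP//B3LYP-D3(BJ)/def2-SVP in the gas phase. The closing value is a reaction energy that comes to 6.6 kcal/mol between the separate, relaxed molecules of the two sides, in electronic energy at ωB97M-V/def2-TZVP//B3LYP-D3(BJ)/def2-SVP in the gas phase.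

What remains is the distance of each single point from the level of the optimisation, level by level in the order used for the barriers. For the single point that opens the series, in electronic energy in the gas phase, the change from B3LYP-D3(BJ)/def2-SVP to B3LYP/def2-SVP//B3LYP-D3(BJ)/def2-SVP raises the barrier, counted from the separated molecules, by 7.1 kcal/mol. For the next one, in electronic energy in the gas phase, the change from B3LYP-D3(BJ)/def2-SVP to B3LYP-D3(BJ)/def2-TZVP//B3LYP-D3(BJ)/def2-SVP raises the barrier, counted from the separated molecules, by 5.3 kcal/mol. Third in the series, in electronic energy in the gas phase, the change from B3LYP-D3(BJ)/def2-SVP to M06-2X/6-31G(d)//B3LYP-D3(BJ)/def2-SVP raises the barrier, counted from the separated molecules, by 6.5 kcal/mol. One level on, in electronic energy in the gas phase, the change from B3LYP-D3(BJ)/def2-SVP to ωB97X-D/def2-SVP//B3LYP-D3(BJ)/def2-SVP raises the barrier, counted from the separated molecules, by 3.1 kcal/mol. And for the closing single point, in electronic energy in the gas phase, the change from B3LYP-D3(BJ)/def2-SVP to ωB97M-V/def2-TZVP//B3LYP-D3(BJ)/def2-SVP raises the barrier, counted from the separated molecules, by 8.3 kcal/mol.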